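Notes to self on the nitrone plus butenolide step. Start at the reactant end, with every bond still as drawn. One molecule is `C=CC[N+:6](=[CH2:5])[O-:8]`: N6 carries the formal positive charge, an allyl group, a double bond to the methylene carbon C5 and a single bond to O8, which holds the formal negative charge. The other is `O=C1OC[CH:9]=[CH:4]1`, a five-membered lactone whose ring double bond joins C9 and C4. C4 is bonded to the carbonyl carbon; C9 is bonded to the ring methylene next to the ring oxygen.

The product is `C=CC[N:6]1[CH2:5][C@H:9]2COC(=O)[C@H:4]2[O:8]1`. Reading reactants against product: C5-C9 forms and O8-C4 forms. C5-N6 drops to a single bond, and C9-C4 drops to a single bond. The allyl group and the lactone carbonyl are drawn the same on both sides. The new ring holds C5, N6, O8, C4 and C9, so it shares the C9-C4 edge with the lactone and the product is bicyclic. At the transition state the reacting atoms form a ring of five atoms, and the arrangement here is the exo one.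

Questions to carry along the path. Where in the bond-changing stretch does the transition state lie? How high is the climb? Is there any stop on the way? At what stage does each of the two new bonds reach the midpoint of its change?

Conventions, so that I do not mix them up later: the level is B3LYP-D3(BJ)/def2-SVP in the gas phase and the energies are given in electronic energy, unless something else is named; a barrier is counted from the complex of the two partners. Also, the bond orders are of Wiberg's kind, in the IAO basis and the charges are IAO charges.

Near the start of the stretch, the things to check are the two gaps between the molecules, carbon to carbon and oxygen to carbon. In the calculation, 4% into the stretch of the path in which the bonds change, the electronic energy at B3LYP-D3(BJ)/def2-SVP in the gas phase stands at 3.4 kcal/mol above the complex of the two partners; C5-C9 is 2.69 Å long (bond order 0.07), O8-C4 is 2.51 Å long (0.07).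

Next, the top. On location, the transition state lies at 48% of the stretch of the path in which the bonds change, and judged by how far the bond changes have come, the transition state is central. The height of the path comes out as a 12.0 kcal/mol barrier in electronic energy above the complex of the two partners at B3LYP-D3(BJ)/def2-SVP in the gas phase. A single-point recalculation on the same geometries has a 16.0 kcal/mol barrier in electronic energy above the complex of the two partners at ωB97M-V/def2-TZVP//B3LYP-D3(BJ)/def2-SVP in the gas phase.

On the question of a stop, the path runs in one stage.

Now the two new bonds, each taken by itself. For the carbon-carbon one, C5-C9 reaches half of its change at 50% of the stretch of the path in which the bonds change. For the oxygen-carbon one, O8-C4 reaches half of its change at 62% of that stretch.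

Finally, a look past the top, at the same two distances and their bond orders on the product side. There, 74% into the stretch of the path in which the bonds change, the electronic energy at B3LYP-D3(BJ)/def2-SVP in the gas phase stands at 1.9 kcal/mol above the complex of the two partners; C5-C9 is 1.70 Å long (bond order 0.83), O8-C4 is 1.93 Å long (0.61).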